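Student: In `c1coc([C:9]#[CH:2])c1.C[S:6][OH:1]>>C[S@:6](/[CH:2]=[CH:9]/c1ccco1)=[O:1]`, which bonds change, and how high is the barrier of this step?

Tutor: The bonds to make are C9-H1 and C2-S6, and the bond to break is O1-H1. As drawn, from left to right, this step is a syn addition of a sulfenic acid to an alkyne over five centres, giving the vinyl sulfoxide. Let us take the two molecules in turn. The alkyne `[CH:2]#[C:9]c1ccco1` is a furan ring with an ethynyl group on the ring carbon next to the ring oxygen: C9 is the alkyne carbon joined to that ring carbon, and C2 is the terminal carbon, bearing one hydrogen. The sulfenic acid `C[S:6][OH:1]` has a methyl group and O1 on S6, and H1 sits on O1. In the vinyl sulfoxide `C[S@@:6](=[O:1])/[CH:2]=[CH:9]/c1ccco1`, C9-C2 is drawn as a double bond, where the alkyne has a triple bond. C2 now bears S6 and its hydrogen, C9 bears the former H1 and the furan ring, and S6 and the furan ring stand trans across that double bond. O1 has lost H1 and is drawn doubly bonded to S6, which is a stereocentre as drawn.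

One level throughout, B3LYP-D3(BJ)/def2-SVP, gas phase, geometries and harmonic frequencies included; in this class two molecules meet at the saddle point; each barrier is taken from the separated molecules. The zero-point energy is the vibrational energy left at absolute zero; the saddle point's share less the starting point's is added to the electronic barrier. This step's barrier is 6.4 kcal/mol in electronic energy and 5.7 kcal/mol with zero-point energy: a correction of -0.7 kcal/mol. Counted over 338 of the class's steps, the correction has a median of -1.3 kcal/mol; the middle four fifths reach from -1.6 kcal/mol to -0.7 kcal/mol; the step told here lies at the upper end of that range. With only the electronic barrier of a further step in hand: take off 1.3 kcal/mol, keep 0.6 kcal/mol as margin; at least four of five counted steps lay inside. Tried on this step: 6.4 kcal/mol with 1.3 kcal/mol taken off comes to 5.1 kcal/mol; the calculation gives 5.7 kcal/mol: 0.6 kcal/mol off, inside the margin.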